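`O=C(C(F)(F)F)[C:8]1=[CH:4][CH:7]=[CH:6][CH2:9][CH2:3]1.N#C/[CH:11]=[CH:13]\C#N`

H9-C11, H3-C13, H9-C9 and C3-H3 are the bonds that have to be made and broken in the reaction as drawn: `O=C(C(F)(F)F)[C:8]1=[CH:4][CH:7]=[CH:6][CH2:9][CH2:3]1.N#C/[CH:11]=[CH:13]\C#N>>O=C(C(F)(F)F)[c:8]1[cH:4][cH:7][cH:6][cH:9][cH:3]1.N#C[CH2:11][CH2:13]C#N`. As drawn, from left to right, this step is a transfer of two hydrogens from a dihydroarene to an alkene, drawn as one step. The dihydroarene is `O=C([C:8]1=[CH:4][CH:7]=[CH:6][CH2:9][CH2:3]1)C(F)(F)F`, a six-membered carbon ring that runs C8, C4, C7, C6, C9, C3 and back to C8. Its two double bonds, C8-C4 and C7-C6, are joined through the single bond C4-C7. C9 and C3 are the two saturated ring atoms, neighbours joined by a single bond, and both are methylene carbons: C9 carries H9 and a second hydrogen, C3 carries H3 and a second hydrogen. C3 is bonded to C8, and C9 is bonded to C6. C8 bears no hydrogen; it carries the trifluoroacetyl group, a ketone carbonyl with a trifluoromethyl group on its far side. The alkene is `N#C/[CH:11]=[CH:13]\C#N`, drawn as the cis isomer, and C11 and C13 each bear one hydrogen and one cyano group. Two bonds break and two form: H9-C9 breaks and H9-C11 forms, while C3-H3 breaks and H3-C13 forms. C11-C13 drops to a single bond. In the ring, C9-C3, C9-C6, C3-C8 and C4-C7 gain double-bond character, and C8-C4 and C7-C6 drop to bonds of the new benzene ring. New in the products are that benzene ring in `O=C([c:8]1[cH:4][cH:7][cH:6][cH:9][cH:3]1)C(F)(F)F`, where C9 and C3 now carry one hydrogen apiece, and the saturated chain of `N#C[CH2:11][CH2:13]C#N`, where C11 now bears the former H9 and C13 bears the former H3. Counted from the separated molecules: electronic energies, gas phase, geometries from B3LYP-D3(BJ)/def2-SVP throughout. The barrier of this step: 19.1 kcal/mol at B3LYP-D3(BJ)/def2-SVP; 24.0 kcal/mol at B3LYP-D3(BJ)/def2-TZVP; the move, +4.9 kcal/mol. Over 32 steps of the class, computed alike, that change has a median of +4.1 kcal/mol; its middle eight tenths run from +3.4 kcal/mol to +4.9 kcal/mol: this step lies at the upper edge of that span. A next step of this class computed alike: its barrier at B3LYP-D3(BJ)/def2-SVP plus the class's median, give or take 0.8 kcal/mol, is what to expect at B3LYP-D3(BJ)/def2-TZVP: it held in eight of ten or more of these steps. For this step too the sum came within the allowance: 23.2 kcal/mol, 0.8 kcal/mol from its barrier at B3LYP-D3(BJ)/def2-TZVP; taken as it is, the barrier at B3LYP-D3(BJ)/def2-SVP misses that at B3LYP-D3(BJ)/def2-TZVP by 4.9 kcal/mol; this step is itself among the 32 steps counted.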